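Take the groups at the reacting atoms in `N#CC[N:7]=[N+:1]=[N-:8].C/[CH:4]=[CH:5]\CO>>C[C@H:4]1[N:7](CC#N)[N:1]=[N:8][C@H:5]1CO`. As drawn, from left to right, this step is a 1,3-dipolar cycloaddition of an azide to an alkene. What do you find on the azide? N7 carries a cyanomethyl group, a methylene carbon with the cyano group on it. N1 is the central nitrogen, with the formal positive charge, and N8 is the terminal nitrogen, with the formal negative charge and no substituent. And on the alkene? C4 bears a methyl group and one hydrogen, while C5 bears a hydroxymethyl group and one hydrogen, and the drawing puts these two groups cis across the C4-C5 double bond. Now, which atoms join? You have two new bonds: N7-C4 forms at the methyl-bearing carbon, and N8-C5 forms at the carbon with the hydroxymethyl group. N7-N1 drops to a single bond, and C4-C5 drops to a single bond. What do you get? The product is a five-membered ring of C4, N7, N1, N8 and C5, with a double bond drawn between N1 and N8 and no formal charges. Both C4 and C5 are drawn as stereocentres. All barriers rest on electronic energies from B3LYP-D3(BJ)/def2-SVP; every barrier is taken from the separated molecules; nothing was optimised in a solvent model: the gas-phase geometries are kept, and the energy in such a model is computed on them as they are. For this step the calculation gives a barrier of 10.9 kcal/mol in a conductor-like polarizable continuum model of acetonitrile and of 9.6 kcal/mol in the SMD (solvation model based on density) continuum model of acetonitrile: a change of -1.3 kcal/mol. Taking the 647 counted steps of the class together, the median shift of the barrier is -1.4 kcal/mol; eight of ten lie between -1.7 kcal/mol and -1.0 kcal/mol; this step is one of the counted; it lies within that span. If a further step of this class is in question, the estimate of the barrier in the SMD model of acetonitrile is the value in the conductor-like model of acetonitrile less 1.4 kcal/mol; the margin on that is 0.4 kcal/mol (so far does the span reach from its median); what the margin covers is the shift's spread among the counted steps, not a model's error. On the present step 10.9 kcal/mol less 1.4 kcal/mol comes out at 9.5 kcal/mol, while the SMD model of acetonitrile gives 9.6 kcal/mol, a distance of 0.1 kcal/mol, inside the margin; without the 1.4 kcal/mol of the rule the gap is 1.3 kcal/mol.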